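`c1ccc([C:5]2=[CH:7][CH:4]=[CH:9]CC2)cc1.N#C[C:2]#[CH:3]`

Which bonds have to be made and which broken, with C9 and C5 on one side and C2 and C3 on the other? You read that off the reaction as drawn: `c1ccc([C:5]2=[CH:7][CH:4]=[CH:9]CC2)cc1.N#C[C:2]#[CH:3]>>N#C[C:2]1=[CH:3][C@@:5]2(c3ccccc3)CC[C@@H:9]1[CH:4]=[CH:7]2`. As drawn, from left to right, this step is a Diels-Alder reaction with an alkyne as the dienophile.

What are the two molecules on the left? The first, `[CH:4]1=[CH:9]CC[C:5](c2ccccc2)=[CH:7]1`, is a ring of six carbons with the double bonds C7-C5 and C9-C4, joined through the single bond C4-C7. Two methylene groups link C9 to C5 along the rest of the ring. C5 carries a phenyl group and C9 carries one hydrogen. The second, `[CH:3]#[C:2]C#N`, is a short chain built around the triple bond C2-C3, with a cyano group on C2 and a hydrogen on C3.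

On the right stands one molecule, `N#C[C:2]1=[CH:3][C@:5]2(c3ccccc3)[CH:7]=[CH:4][C@H:9]1CC2`. What is new there? C9-C2 forms and C5-C3 forms, and these are the two new bonds of the step. Does any pair of bonded atoms come apart? No, what goes is multiple-bond character: C7-C5 drops to a single bond, C9-C4 drops to a single bond, and C4-C7 rises to a double bond. C2-C3, a triple bond on the left, is a double bond on the right.

And what sits at the reacting atoms now? C5 has four carbon neighbours: the phenyl carbon, C3, C7 and a methylene carbon. C9 has C2, C4, a methylene carbon and its hydrogen. Three bridges of two atoms each link C5 and C9: C3 with C2, C7 with C4, and the two methylene groups.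

The comparison is of electronic energies in the gas phase; each reaction energy is taken between the separate, relaxed molecules of the two sides; only the level of the energy changes: the geometries are those of B3LYP-D3(BJ)/def2-SVP. From M06-2X/def2-TZVP to ωB97M-V/def2-TZVP this step's reaction energy goes from -48.4 kcal/mol to -53.2 kcal/mol, a shift of -4.8 kcal/mol. Among the 121 steps counted for this class, the median shift is -4.1 kcal/mol, with eight of ten between -5.1 kcal/mol and -3.3 kcal/mol; this step, one of those counted, lies inside that span. On a further step of the class, take 4.1 kcal/mol off the value at M06-2X/def2-TZVP, and the result estimates its reaction energy at ωB97M-V/def2-TZVP, allowing 1.0 kcal/mol (how far the span above reaches from its median); it is the shift's spread that the margin measures: how near either level comes to the true value is another matter. This step by the rule: -48.4 kcal/mol less 4.1 kcal/mol comes to -52.5 kcal/mol; the value computed at ωB97M-V/def2-TZVP is -53.2 kcal/mol; the difference, 0.7 kcal/mol, is inside the margin.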